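What sits on the reacting atoms? The reaction as drawn is `C=CC[N:1]=[N+:5]=[N-:6].c1coc(C[C:7]#[CH:4])n1>>C=CC[n:1]1[n:5][n:6][cH:4][c:7]1Cc1ncco1`. In the azide `C=CC[N:1]=[N+:5]=[N-:6]`, N1 bears an allyl group and is bonded to N5, which is bonded to the terminal N6. In the alkyne `[CH:4]#[C:7]Cc1ncco1`, C4 carries a hydrogen, and C7 carries a methylene group that links the triple bond to an oxazole ring.

What does the step do with these atoms? The step drawn here, read from left to right, is a 1,3-dipolar cycloaddition of an azide to an alkyne. Two bonds form, N1-C7 and N6-C4. The ring of the product `C=CCn1nncc1Cc1ncco1` is five-membered, with three nitrogens and two carbons.

What would one look for from the structures alone? The forecaster reasoned that neither partner was activated. It thought the allyl group would neither withdraw nor donate strongly. It expected the methylene spacer to insulate the oxazole ring from the triple bond. The forecaster expected a large orbital energy gap, and it expected the azide to pay for bending on the way to the transition geometry. For the whole step, the forecaster reasoned that the pi bonds of both partners would be traded for new sigma bonds and an aromatic ring. It expected that ring to more than repay the lost delocalization of the azide, and it expected the step to run downhill.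

How high is the barrier, then? Unless something else is named, an energy here is an electronic energy at ωB97M-V/def2-TZVP on geometries from B3LYP-D3(BJ)/def2-SVP in the gas phase and a barrier is counted from the separated molecules. The saddle point lies at a 16.5 kcal/mol barrier above the separated molecules, in electronic energy at ωB97M-V/def2-TZVP//B3LYP-D3(BJ)/def2-SVP in the gas phase. The blind forecast of 25.5 kcal/mol for the barrier in electronic energy above the separated molecules at ωB97M-V/def2-TZVP//B3LYP-D3(BJ)/def2-SVP in the gas phase turned out 9.0 kcal/mol too high.

From where is that height counted? The two partners can also start from the complex that they form. From this second zero the climb comes out as a 22.4 kcal/mol barrier above the complex of the two partners, in electronic energy at ωB97M-V/def2-TZVP//B3LYP-D3(BJ)/def2-SVP in the gas phase. Counted from the complex of the two partners the barrier in electronic energy at B3LYP-D3(BJ)/def2-SVP in the gas phase is 8.7 kcal/mol higher than counted from the separated molecules. One caution: in a basis of this size each partner borrows the other's basis functions once the two are close, which lowers the complex and the transition state by a few kcal/mol against the separated molecules (basis-set superposition).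

Does the height stay put when the method changes on the same geometries? With the saddle point and the minima on both sides kept as optimised at B3LYP-D3(BJ)/def2-SVP, the barrier in electronic energy above the separated molecules in the gas phase comes to 9.2 kcal/mol at B3LYP-D3(BJ)/def2-SVP, 17.3 kcal/mol at B3LYP/6-31G(d), 9.1 kcal/mol at PBE0-D3(BJ)/def2-SVP and 16.5 kcal/mol at ωB97M-V/def2-TZVP. Two of those values can be set against the first. From B3LYP-D3(BJ)/def2-SVP to B3LYP/6-31G(d)//B3LYP-D3(BJ)/def2-SVP the barrier, counted from the separated molecules, rises by 8.1 kcal/mol; both barriers are in electronic energy in the gas phase. From B3LYP-D3(BJ)/def2-SVP to PBE0-D3(BJ)/def2-SVP//B3LYP-D3(BJ)/def2-SVP the barrier, counted from the separated molecules, moves by 0.1 kcal/mol: the two values count as about the same; both barriers are in electronic energy in the gas phase.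

Where does the step lead? The calculation finds a reaction energy that comes to -78.1 kcal/mol between the separate, relaxed molecules of the two sides, in electronic energy at ωB97M-V/def2-TZVP//B3LYP-D3(BJ)/def2-SVP in the gas phase. The step has a reaction energy that comes to -71.9 kcal/mol between the minima at the two ends of the path, in electronic energy at ωB97M-V/def2-TZVP//B3LYP-D3(BJ)/def2-SVP in the gas phase. It also has a reaction energy that comes to -70.6 kcal/mol between the minima at the two ends of the path, in electronic energy at B3LYP-D3(BJ)/def2-SVP in the gas phase. As for the energy of the whole step, the blind forecast of -58.0 kcal/mol for the reaction energy in electronic energy between the separate, relaxed molecules of the two sides at ωB97M-V/def2-TZVP//B3LYP-D3(BJ)/def2-SVP in the gas phase turned out 20.1 kcal/mol too high.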